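`C[C:1](C)=[O+:7][O-:4].COC(=O)CC[SH:6]`

Two methyl groups sit on C1, and next to it stands O7 with its formal plus charge, joined in turn to O4 with its formal minus charge; on the other side, S6 bears H6 and a chain of two methylene groups that ends in a methyl ester group, as the drawing `C[C:1](C)=[O+:7][O-:4].COC(=O)CC[SH:6]>>COC(=O)CC[S:6][C:1](C)(C)[O:7][OH:4]` has it. Partner A is `C[C:1](C)=[O+:7][O-:4]`, which bears C1, O4 and O7, and partner B is `COC(=O)CC[SH:6]`, which bears S6 and H6. The step drawn here, read from left to right, is an addition of the S-H bond of a single thiol molecule across a carbonyl oxide, computed in the gas phase.

Comparing the two sides of the arrow, C1-S6 forms, O4-H6 forms, S6-H6 breaks, and C1-O7 drops to a single bond. The drawing leaves open how these changes are spaced along the path. How close has S6 come to C1 at the saddle point, and where does H6 stand between S6 and O4?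

The optimised saddle point has 2.68 Å for C1-S6 and 1.39 Å for O4-H6 and 1.53 Å for S6-H6 at the transition state. The ends of the path give the scale for these distances: the reactant side holds an S6-H6 distance of 1.37 Å at the reactant end of the path, and the product side holds a C1-S6 distance of 1.89 Å at the product end of the path and an O4-H6 distance of 0.98 Å.

Which atoms carry the motion across the saddle point? The structure has a single imaginary frequency of 688i cm-1. Of the stretching of the three forming and breaking bonds in the imaginary mode, O4-H6 makes up 61%. Next to that, of the stretching of the three forming and breaking bonds in the imaginary mode, S6-H6 makes up 38%. And at C1, of the stretching of the three forming and breaking bonds in the imaginary mode, C1-S6 makes up 1%.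

How far has each bond come in its own change? Bond orders are Wiberg bond orders in the IAO basis and charges are IAO charges, at B3LYP-D3(BJ)/def2-SVP. Bond by bond, C1-S6 stands at 27% of its change in bond order at the transition state, O4-H6 stands at 34% of its change in bond order and S6-H6 stands at 32% of its change in bond order. As for H6, along the path O4-H6 and S6-H6 change together. Seen over all the bonds, along the path the bonds change in one stage. And where does the saddle point lie between the reactant and product ends? The saddle point is early, and on average the three forming and breaking bonds stand at 31% of their change in bond order at the transition state.

Which way has charge moved between the two molecules? Partner A has given up 0.04 e of charge at the transition state, and partner B has taken up 0.04 e of charge at the transition state.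

How high does all this lie in energy? Unless something else is named, an energy here is an electronic energy at ωB97M-V/def2-TZVP on geometries from B3LYP-D3(BJ)/def2-SVP in the gas phase and a barrier is counted from the separated molecules. The calculation gives a barrier of -2.3 kcal/mol above the separated molecules, in electronic energy at ωB97M-V/def2-TZVP//B3LYP-D3(BJ)/def2-SVP in the gas phase. Beside it stands a barrier of 8.1 kcal/mol above the complex of the two partners, in electronic energy at ωB97M-V/def2-TZVP//B3LYP-D3(BJ)/def2-SVP in the gas phase. The minus sign means that the saddle point lies below the separated molecules, which first bind to a complex 10.4 kcal/mol below them.

What does it cost to bend each partner into its shape at the saddle point? The electronic distortion energy of partner A at B3LYP-D3(BJ)/def2-SVP in the gas phase, 10.9 kcal/mol, and that of partner B, 10.4 kcal/mol, are about the same. Between the two bent partners acts an electronic interaction energy of -31.2 kcal/mol between the two distorted partners at the transition state at B3LYP-D3(BJ)/def2-SVP in the gas phase.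

Where does the step end, once S6 is bound to C1 and the former H6 to O4? The product `COC(=O)CCSC(C)(C)OO` comes with a reaction energy of -41.0 kcal/mol between the separate, relaxed molecules of the two sides, in electronic energy at ωB97M-V/def2-TZVP//B3LYP-D3(BJ)/def2-SVP in the gas phase.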